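What the forecaster had in front of it was limited. It could see the structures, the bonds that change and the question asked. It could read which atoms are joined and which groups stand where. It could see no energy, no length and no bond order from the calculation, and every expectation below comes from the drawing alone. The step it faced is `CS(=O)(=O)[C:3](C)=[CH2:4].FC(F)(F)[C:10](=[O:1])[O:2][OH:8]>>CS(=O)(=O)[C@@:3]1(C)[CH2:4][O:8]1.FC(F)(F)[C:10]([OH:1])=[O:2]`.

As drawn, from left to right, this step is an epoxidation of an alkene by a peracid (the Prilezhaev reaction).

Partner A is `[CH2:4]=[C:3](C)S(C)(=O)=O`, which bears C3 and C4, and partner B is `[O:1]=[C:10]([O:2][OH:8])C(F)(F)F`, which bears O1, O2, H8, O8 and C10.

In partner A, C3 carries a methyl group and a methylsulfonyl group and is double-bonded to the methylene end C4. In partner B, C10 carries a trifluoromethyl group, is double-bonded to O1 and single-bonded to O2, and the chain runs on from O2 through O8 to H8. Reading across the arrow, C4-O8, C3-O8 and H8-O1 form, while O8-H8 and O8-O2 break. C4-C3 drops to a single bond, C10-O1 drops to a single bond, and O2-C10 rises to a double bond.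

From these structures the forecaster reasoned that the methylsulfonyl group on C3 would withdraw density from the double bond. It reasoned that this would make attack of the double bond on O8 harder. The forecaster argued that the trifluoromethyl group would make partner B a strong electrophile with a weak oxygen-oxygen bond, and it reasoned that this would offset much of that penalty. The forecaster reasoned that the electronic barrier should be that of a weakly activated alkene meeting an activated peracid. It expected an entropy cost on top, from bringing two molecules into a tight cyclic arrangement. The forecaster concluded that the sum of the two would give its figure for the barrier in free energy.

The forecaster reasoned that the same trifluoromethyl group would make O1 a poor proton acceptor. It expected the proton transfer to trail the oxygen transfer. The forecaster expected H8 to stay essentially bonded to O8, and it expected the H8-O1 contact to remain long at the transition state. The forecaster reasoned that the cleavage of O8-O2 would be advanced while the carbon-oxygen bonds would be partly formed. The forecaster concluded that the transition state would stand in the middle of the path overall.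

How high is the step? For the energies that follow, barriers are counted from the separated molecules; unless something else is named they are given in free energy (low modes after Grimme, 1 atm), in the gas phase, at ωB97M-V/def2-TZVP//B3LYP-D3(BJ)/def2-SVP. Across the whole step the calculation has a reaction energy in free energy (low modes after Grimme, 1 atm) between the separate, relaxed molecules of the two sides at ωB97M-V/def2-TZVP//B3LYP-D3(BJ)/def2-SVP in the gas phase that comes to -51.1 kcal/mol. The cost of reaching the saddle point can be divided between the partners. The electronic distortion energy of partner A at B3LYP-D3(BJ)/def2-SVP in the gas phase, 1.5 kcal/mol, is smaller than that of partner B, 24.3 kcal/mol. The 1.5 kcal/mol of electronic energy to distort partner A, the 24.3 kcal/mol of electronic energy to distort partner B and the electronic interaction energy of -17.6 kcal/mol between them add up to the barrier of 8.2 kcal/mol in electronic energy above the separated molecules at B3LYP-D3(BJ)/def2-SVP in the gas phase. Electronic energy is one measure of the step, and free energy is the other. The step faces a 32.7 kcal/mol barrier in free energy (low modes after Grimme, 1 atm) above the separated molecules at ωB97M-V/def2-TZVP//B3LYP-D3(BJ)/def2-SVP in the gas phase.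

The blind forecast of 27.0 kcal/mol for the barrier in free energy (low modes after Grimme, 1 atm) above the separated molecules at ωB97M-V/def2-TZVP//B3LYP-D3(BJ)/def2-SVP in the gas phase lies 5.7 kcal/mol under the calculated value.

The saddle point itself has a single imaginary frequency of 403i cm-1. What does the proton do there? The optimised structure has H8-O1 at 1.69 Å at the transition state.

The forecast of 1.62 Å for H8-O1 is 0.07 Å shorter than the calculated value and counts as a hit.

The bond that H8 is leaving is the next to examine. The path runs from O8-H8 at 0.99 Å at the reactant end of the path to O8-H8 at 1.00 Å at the transition state.

The forecast of 1.02 Å for O8-H8 is 0.02 Å longer than the calculated value and counts as a hit.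

The oxygen-oxygen bond runs from O8-O2 at 1.43 Å at the reactant end of the path to O8-O2 at 1.81 Å at the transition state. On the alkene side, C4-O8 at the transition state, 2.09 Å, and C3-O8, 2.11 Å, are about the same. The motion along the imaginary mode divides among these same contacts: C4-O8 makes up 35% of the stretching of the several forming and breaking bonds in the imaginary mode, C3-O8 makes up 29% of the stretching of the several forming and breaking bonds in the imaginary mode and O8-O2 makes up 33% of the stretching of the several forming and breaking bonds in the imaginary mode. For the proton, O8-H8 makes up 0% of the stretching of the several forming and breaking bonds in the imaginary mode. Along the path the bonds change in one stage.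

How far has each bond come at the saddle point? By bond order is meant the Wiberg bond order in the IAO basis, by charge the IAO charge, at B3LYP-D3(BJ)/def2-SVP. On the alkene side, the bond order of C4-O8 at the transition state, 0.30, and that of C3-O8, 0.26, are about the same. Around O8, the bond order of O8-H8 at the transition state, 0.73, is larger than that of O8-O2, 0.53. Charge gives a second view of the same atoms. The path takes O2 from -0.13 e on O2 at the reactant end of the path to -0.31 e on O2 at the transition state. At the methylene end it runs from -0.28 e on C4 at the reactant end of the path to -0.18 e on C4 at the transition state.

In terms of progress, C4-O8 stands at 32% of its change in bond order, and C3-O8 stands at 28% of its change in bond order. For the bond being cleaved, O8-O2 stands at 45% of its change in bond order. On the proton's side, H8-O1 stands at 12% of its change in bond order, and O8-H8 stands at 8% of its change in bond order. On average the several forming and breaking bonds stand at 25% of their change in bond order.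

The blind forecast that the transition state would be central does not hold: the transition state is early.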